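Groups first, in `CCC[S:4][O:9][CH2:5][C:8]#[C:7]CC>>CCC[S@@:4]([C:7](CC)=[C:8]=[CH2:5])=[O:9]`: S4 carries a propyl group and a single bond to O9. O9 sits on C5, a methylene carbon with nothing else on it but its two hydrogens. C5 is attached to C8, one end of the alkyne, and the other alkyne carbon, C7, carries an ethyl group. C8 has no group of its own. The reactant is an open-chain sulfenate ester with an internal alkyne, and read along the chain the reacting atoms run S4, O9, C5, C8, C7. C7-S4 forms and C5-O9 breaks in the same step, through a transition state in which these atoms make a ring of five. Along the chain, O9-S4 rises to a double bond, C8-C5 rises to a double bond, and C7-C8 drops from triple to double. New in the product: a sulfoxide sulfur bonded straight to an allene, with C8 double-bonded on both sides and C5 a terminal methylene.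

Of this reaction's class 35 reactions are computed by us and summarised on a card (the numbers of one class's reactions, counted together); each is, as drawn, a [2,3]-sigmatropic rearrangement of a propargylic sulfenate to an allenyl sulfoxide; without exception they start from a propargylic methanesulfenate with a group on the alkyne's end carbon or the carbon that bears oxygen, or a propargylic sulfenate with a group on the alkyne's end carbon and a CH2 group on sulfur. At ωB97M-V/def2-TZVP//B3LYP-D3(BJ)/def2-SVP in the gas phase, all energies are electronic; a barrier counts from the minimum at the reactant end of the path. Half of the card's barriers lie under 22.0 kcal/mol, half over it; the middle eight tenths reach from 15.6 kcal/mol to 23.9 kcal/mol. Estimating each member by the median of all the others gives a mean absolute error of 1.9 kcal/mol, and 74% of the members come out within two kcal/mol. Without this reaction in the count the card's median, its estimate, is 22.0 kcal/mol. This reaction's own calculation finds a barrier of 24.0 kcal/mol. Among the card's barriers this one lies at the upper edge of the span that holds eight of ten, within 0.1 kcal/mol of that end. The estimate stands 2.0 kcal/mol too low, which is about as large as the 1.9 kcal/mol that the card errs by on the mean. At the saddle point, C7-S4 measures 2.08 Å to 2.57 Å in eight of ten of the card's reactions, 2.31 Å by the card's estimate and 2.31 Å in the calculation; C5-O9 measures 1.77 Å to 1.97 Å in eight of ten of the card's reactions, 1.92 Å by the card's estimate and 1.97 Å in the calculation.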